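We put the reaction on the whiteboard as drawn: `CC(C[C:10](=[O:5])[CH2:3][OH:7])[CH:6]=[O:9]>>CC1C[C:10]2([OH:5])[O:9][CH:6]12.[O:7]=[CH2:3]`. Which atom of the hydroxymethyl ketone end or of the aldehyde group turns more positive than any other on the way to the transition state?

The open chain bears an aldehyde group and a ketone with a hydroxymethyl group; it gives formaldehyde and an epoxide fused to a four-membered carbon ring. O5-H7, C10-C6 and C10-O9 form, while O7-H7 and C3-C10 break.

For the right-hand side, where the path ends, the product molecules lie side by side in one complex.

In e, and in the order reactant end of the path, transition state, product end, the named atoms bear these IAO charges, at B3LYP-D3(BJ)/def2-SVP: H7 0.34, 0.34, 0.34; O7 -0.53, -0.48, -0.34; C3 -0.07, 0.07, 0.15; C10 0.38, 0.29, 0.38; C6 0.27, 0.21, 0.04; O9 -0.38, -0.33, -0.46; O5 -0.41, -0.48, -0.51.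

C3 is the methylene carbon of the hydroxymethyl group, bonded to the hydroxyl oxygen and to the ketone carbon, and among the named atoms C3 has become more positive by 0.14 e on the way to the transition state, more than any other. In the drawing C3 sits next to the O7-H7 bond, attached directly to O7.

Again reactant end, transition state, product end of the path: the Wiberg orders (IAO basis, at B3LYP-D3(BJ)/def2-SVP) of the bonds that change: O5-H7 0.05, 0.69, 0.77; C10-C6 0.00, 0.46, 0.95; C10-O9 0.01, 0.71, 0.87; O7-H7 0.81, 0.15, 0.09; C3-C10 0.98, 0.42, 0.00; C3-O7 1.02, 1.53, 1.95; C10-O5 1.83, 1.17, 1.07; C6-O9 1.92, 1.18, 0.91.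

O7-H7 is the hydroxyl bond of the hydroxymethyl group, and C10-C6 joins the ketone carbon to the aldehyde carbon and closes the four-membered ring; among the bonds that form or break the one furthest along at the transition state is O7-H7, which breaks, at 91% of its change in bond order; the one least far along is C10-C6, which forms, at 48%.

Over the bonds that form or break (O5-H7, C10-C6, C10-O9, O7-H7 and C3-C10), and not over those that only change their order, the synchronicity at the transition state comes to 0.86; at 1 all of them would have gone through the same share of their change in bond order.

For this passage from the open chain to the epoxide and formaldehyde, the calculation gives a 99.2 kcal/mol barrier in electronic energy above the minimum at the reactant end of the path at ωB97M-V/def2-TZVP//B3LYP-D3(BJ)/def2-SVP in the gas phase.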